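Note to self, groups at the reacting atoms first. In the pyridine `COC(=O)Oc1ccc[n:7]c1`, N7 is the ring nitrogen, with two ring carbons as its neighbours. The ring has six members, five carbons and one nitrogen. Both carbons beside N7 bear hydrogen, and the methyl carbonate group, joined to the ring through an oxygen, sits on the next carbon along one side. The partner is the dioxirane `C[C:4]1(C(F)(F)F)[O:2][O:1]1`. Its ring has three members, one carbon and two oxygens. C4 is that carbon, and it bears a methyl group and a trifluoromethyl group; O1 and O2 are bonded to each other and each to C4.

The whole step as drawn: `COC(=O)Oc1ccc[n:7]c1.C[C:4]1(C(F)(F)F)[O:2][O:1]1>>COC(=O)Oc1ccc[n+:7]([O-:2])c1.C[C:4](C(F)(F)F)=[O:1]`.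

As drawn, from left to right, this step is an oxidation of a pyridine at nitrogen to its N-oxide by a dioxirane.

On the product side stand the N-oxide `COC(=O)Oc1ccc[n+:7]([O-:2])c1` and the ketone `C[C:4](C(F)(F)F)=[O:1]`. Of the two ring oxygens, one ends up on each product. N7-O2 is the new bond. O2-O1 and O2-C4 both break, and O2 passes from its two old partners to N7. N7 now has three neighbours and a formal plus charge; O2 has N7 as its one neighbour and a formal minus charge, and the two charges cancel within a neutral molecule. O1-C4 rises to a double bond. C4 has four neighbours on the left and three on the right: O1, the methyl carbon and the trifluoromethyl carbon. The three-membered ring is gone.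

Each reaction energy is taken between the separate, relaxed molecules of the two sides; the comparison is of electronic energies in the gas phase; both levels are run on one set of geometries, from B3LYP-D3(BJ)/def2-SVP.

The reaction energy of this step is -33.3 kcal/mol at B3LYP/def2-SVP, -33.5 kcal/mol at B3LYP-D3(BJ)/def2-SVP; that is a shift of -0.2 kcal/mol.

Among the 36 steps counted for this class, the median shift is -0.7 kcal/mol, with eight of ten between -1.3 kcal/mol and -0.3 kcal/mol; this step, one of those counted, lies over that span.

As to a further step of the class, take 0.7 kcal/mol off the value at B3LYP/def2-SVP, and the result estimates that step's reaction energy at B3LYP-D3(BJ)/def2-SVP, with a margin of 0.6 kcal/mol, as far as that span reaches from the median; the margin tells how well the one level can stand in for the other in this class, not how accurate either is; a margin of more than half the median (0.6 kcal/mol on 0.7 kcal/mol) leaves the sign of the shift settled in eight cases of ten and its size open between -1.3 kcal/mol and -0.3 kcal/mol: what carries over is which way, not how far.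

This step by the rule: -33.3 kcal/mol less 0.7 kcal/mol comes to -34.0 kcal/mol, against -33.5 kcal/mol at B3LYP-D3(BJ)/def2-SVP; the two values lie 0.5 kcal/mol apart, inside the margin; if the 0.7 kcal/mol is left out, the gap comes to 0.2 kcal/mol, which is less: this step fares better without the rule; a step beyond the span's end nearer the median can still lie inside the margin, which is the span's longer side. B3LYP-D3(BJ)/def2-SVP puts this step's reaction energy too low: on the same geometries ωB97M-V/def2-TZVP gives -26.3 kcal/mol.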